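In `[CH3:8][OH:1].C/[N:7]=[CH:2]/CCC#N>>[CH2:8]=[O:1].C[NH:7][CH2:2]CCC#N` the bonds to make are H8-C2 and H1-N7, and the bonds to break are H8-C8 and O1-H1. As drawn, from left to right, this step is an uncatalysed transfer of two hydrogens from an alcohol to an imine. Left side, for my own reference: `[CH3:8][OH:1]` is methanol. C8 bears three hydrogens, H8 being one of them, and O1 bears H1. Then `C/[N:7]=[CH:2]/CCC#N` is the imine: C2 and N7 are joined by a double bond, N7 carries a methyl group, and C2 carries one hydrogen and a chain of two methylene groups ending in a cyano group. Neither molecule holds a ring. The reacting atoms come as two pairs, C8 and O1 on the alcohol, C2 and N7 on the imine. H8 passes from carbon to carbon: H8-C8 breaks and H8-C2 forms. H1 passes from oxygen to nitrogen: O1-H1 breaks and H1-N7 forms. C8-O1 rises to a double bond, and C2-N7 drops to a single bond. The cyano group, the two methylene groups and the methyl group on N7 carry no labels, and none of their bonds changes. C8 and O1 stay in one molecule, C2 and N7 stay in the other, and H8 and H1 are the atoms that cross between them. Right side: `[CH2:8]=[O:1]` is formaldehyde, with no hydrogen left on O1 and two on C8. Next to it, `C[NH:7][CH2:2]CCC#N` is a secondary amine: N7 now bears the former H1, and C2 now bears the former H8 beside its old hydrogen, which makes it a third methylene group in the chain. On geometries from B3LYP-D3(BJ)/def2-SVP throughout: electronic energies in the gas phase, with barriers from the separated molecules. 0.0 kcal/mol: by so much this step's barrier moves from M06-2X/def2-TZVP, 30.8 kcal/mol, to ωB97M-V/def2-TZVP, 30.8 kcal/mol. The 92 steps of its class computed alike show -0.2 kcal/mol in the median for that change, eight of ten between -0.6 kcal/mol and +0.2 kcal/mol: this step lies inside that span. A small median move, -0.2 kcal/mol: what counts on a next step of this class computed alike is the allowance, 0.4 kcal/mol around the barrier at M06-2X/def2-TZVP with the median added: it held in eight of ten or more of these steps. For this step too the sum came within the allowance: 30.6 kcal/mol, 0.2 kcal/mol from its barrier at ωB97M-V/def2-TZVP; with nothing added the two barriers lie 0.0 kcal/mol apart; this step is one of the 92 steps counted.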